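Groups at the reacting atoms come first, read off this drawing: `C/[N+:6]([CH2-:1])=[CH:7]\[C:5](C)=O.CC(C)[C:4]#[CH:3]>>CC(C)[C:4]1=[CH:3][C@@H:7]([C:5](C)=O)[N:6](C)[CH2:1]1`. The step drawn here, read from left to right, is a 1,3-dipolar cycloaddition of an azomethine ylide to an alkyne. In the ylide the formal charges sit on neighbouring atoms: N6 carries the plus and a methyl group, and C1, a bare methylene end bonded to N6, carries the minus. N6 is also double-bonded to C7, and C7 bears one hydrogen and an acetyl group, attached through its carbonyl carbon C5. The other end of the ylide is therefore substituted and the methylene end is not. The alkyne is terminal: C3 bears one hydrogen, and C4 bears an isopropyl group. Two bonds form, C7-C3 and C1-C4, and C3-C4 goes from a triple to a double bond. New in the product is a neutral five-membered ring with single bonds from N6 to C1 and to C7. C7 is now a stereocentre bearing the acetyl group and its hydrogen, and C1 is a ring methylene bonded to C4. Harmonic frequencies, geometries and energies all come from B3LYP-D3(BJ)/def2-SVP, gas phase; both barriers are heights above the separated molecules; throughout this class two molecules meet at the saddle point. To the electronic barrier is added the change in zero-point energy, the energy that a molecule's vibrations keep even at absolute zero. This step's correction, +0.8 kcal/mol, is the barrier with zero-point energy, 3.7 kcal/mol, less the electronic barrier, 2.9 kcal/mol. The median of the corrections over 209 counted steps of this class is +1.2 kcal/mol; between +0.7 kcal/mol and +1.6 kcal/mol lie four of five; the step told here lies inside that range. Once 1.2 kcal/mol was added, the electronic barrier came within the margin, 0.5 kcal/mol, of the barrier with zero-point energy in at least four of five counted steps; estimate a further step likewise. Tried on this step: 2.9 kcal/mol and 1.2 kcal/mol add up to 4.1 kcal/mol; the calculation gives 3.7 kcal/mol: 0.4 kcal/mol off, inside the margin.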